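`COc1cccc(/[C:6]([CH:7]=[CH2:9])=[CH:3]/[CH:4]=[C:1]=O)c1`

The bonds to be made and broken lie between the labelled atoms C1, C3, C4, C6, C7 and C9 of the reaction `COc1cccc(/[C:6]([CH:7]=[CH2:9])=[CH:3]/[CH:4]=[C:1]=O)c1>>COc1cccc([C:6]2=[CH:7][CH2:9][C:1](=O)[CH:4]=[CH:3]2)c1`. The step drawn here, read from left to right, is a six-electron ring closure of a dienylketene to a cyclohexa-2,4-dienone. The reactant is an open chain of six carbon atoms in the order C1, C4, C3, C6, C7, C9. At one end stands the ketene unit: C1 carries the oxygen through a double bond, is doubly bonded to C4 as well, and bears no hydrogen. C4 and C3 each bear one hydrogen and are joined by a single bond. C3-C6 is a double bond, and the configuration drawn there puts C4 and C7 on the same side of it. C6 bears no hydrogen; its third substituent is an aryl ring, a benzene ring with a methoxy group meta to the point of attachment. C7 bears one hydrogen, and C7-C9 is the double bond of a vinyl group that ends in the methylene carbon C9. One new bond is needed: C1-C9 forms, joining the two ends of the chain. No bond breaks. C1-C4, C3-C6 and C7-C9 each drop to a single bond, while C4-C3 and C6-C7 each rise to a double bond. The aryl ring and its methoxy group carry no bond change as drawn, and the carbon-oxygen double bond at C1 stays a double bond. The product `COc1cccc([C:6]2=[CH:7][CH2:9][C:1](=O)[CH:4]=[CH:3]2)c1` holds a new six-membered carbon ring, in which C1 is a ketone carbon, C9 is a ring methylene bonded to C1, and C6 carries the aryl ring. Electronic energies in the gas phase, barriers from the minimum at the reactant end of the path; both levels on geometries from B3LYP-D3(BJ)/def2-SVP. 6.8 kcal/mol at B3LYP-D3(BJ)/def2-SVP, 10.6 kcal/mol at ωB97M-V/def2-TZVP: this step's barrier moves by +3.8 kcal/mol between the two. That move has a median of +3.8 kcal/mol in its class (44 steps computed alike) and runs from +3.3 kcal/mol to +3.9 kcal/mol in eight of ten: this step lies inside that span. For a next step of this class computed alike: add the class's median to the barrier at B3LYP-D3(BJ)/def2-SVP and allow for 0.5 kcal/mol: so near the sum came to the barrier at ωB97M-V/def2-TZVP in eight of ten or more of these steps. Tried on this step: 10.6 kcal/mol expected, 10.6 kcal/mol found at ωB97M-V/def2-TZVP: off by 0.0 kcal/mol, inside the allowance.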